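What has to change in the step `[CH2:6]=[CH2:9].[H]/N=C(\N)[C:3](=O)[CH2:7]C>>[H]/N=C(\N)[C:3](=O)[CH2:9][CH2:6][CH2:7]C`, and what barrier does the calculation give it?

C9-C3 and C6-C7 have to form, C7-C3 has to break, and C9-C6 drops to a single bond. By its class are meant the steps of two public data sets, computed anew, that share its pattern of bonds formed, broken and changed in order between the same elements.

The first molecule, `[CH2:6]=[CH2:9]`, is ethene: C6 and C9 are its two carbons, joined by the double bond, and each is a methylene end that bears two hydrogens and nothing else. The second molecule, `[H]/N=C(\N)[C:3](=O)[CH2:7]C`, is an open-chain ketone. Its carbonyl carbon is C3, which bears the carbonyl oxygen and two carbon neighbours. One neighbour is the carbon of an amidine group, which bears an imino nitrogen with one hydrogen and an amino group. The other neighbour is C7, a methylene carbon that bears two hydrogens and a methyl group; C7 and that methyl group make up the ethyl group of the ketone.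

The bond that breaks is the single bond between the carbonyl carbon and this ethyl group. Each end of the ethene binds one end of that bond: C9 binds C3, and C6 binds C7. The reacting atoms are C3, C7, C6 and C9, and at the saddle point they form a ring of four atoms. The carbonyl oxygen, both nitrogens, the amidine carbon and the methyl carbon keep the neighbours they have as drawn.

In the product, C3 bears C9 in place of C7, C7 bears C6 in place of C3, and the ketone carries a butyl group where the ethyl group stood.

Counted from the separated molecules: electronic energies, gas phase, geometries from B3LYP-D3(BJ)/def2-SVP throughout. At B3LYP/def2-SVP this step's barrier is 72.4 kcal/mol, at B3LYP-D3(BJ)/def2-SVP 65.4 kcal/mol: a move by -7.0 kcal/mol. The class's own record, 189 steps computed alike: a median move of -7.1 kcal/mol, eight of ten from -8.6 kcal/mol to -5.6 kcal/mol: this step lies inside that span. In eight of ten or more of these steps the class's median, added to the barrier at B3LYP/def2-SVP, gave the barrier at B3LYP-D3(BJ)/def2-SVP to within 1.5 kcal/mol: on a next step of the class computed alike allow for that much. For this step too the sum came within the allowance: 65.3 kcal/mol, 0.1 kcal/mol from its barrier at B3LYP-D3(BJ)/def2-SVP; with nothing added the two barriers lie 7.0 kcal/mol apart; this step is one of the 189 steps counted.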